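The ring of atoms in which the bonds change has six members at the saddle point of the step `Br/[CH:9]=[CH:6]/[CH:8]=[CH2:4].C[C:1](C=O)=[CH2:3]>>C[C@@:1]1(C=O)[C@@H:9](Br)[CH:6]=[CH:8][CH2:4][CH2:3]1`: C9, C6, C8 and C4 come from the molecule that carries the bromine, and C1 and C3 from the one that carries the formyl and methyl groups.

Which bonds change as drawn? C4-C3 and C9-C1 are the two new bonds. C4-C8, C6-C9 and C3-C1 each drop to a single bond, and C8-C6 rises to a double bond. The product is a six-membered carbon ring with the bromine on C9 and the methyl and formyl groups on C1, its neighbour. The step drawn here, read from left to right, is a Diels-Alder reaction.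

Where was the geometry found? The saddle point and the minima on both sides were optimised at B3LYP-D3(BJ)/def2-SVP, and that saddle point is exo, with formyl as the reference group, and s-cis. Every other level is a single point on those structures.

What does a change of level do to the barrier of this one saddle point? And how high is that barrier at each level? Both questions need a setting for the energies. The setting, unless another is named: electronic energy, B3LYP-D3(BJ)/def2-SVP, the gas phase, with a barrier measured from the separated molecules.

Take the shifts before the barriers, beginning with the dispersion term of the geometry's own level. At B3LYP-D3(BJ)/def2-SVP, in electronic energy, the D3(BJ) dispersion term lowers the barrier, counted from the separated molecules, by 10.8 kcal/mol. A change of both method and basis set comes next: set against B3LYP-D3(BJ)/def2-SVP, M06-2X/6-31G(d)//B3LYP-D3(BJ)/def2-SVP raises the barrier, counted from the separated molecules, by 3.1 kcal/mol; both barriers are in electronic energy in the gas phase. The following level keeps the basis set of the geometry's level and changes the method: set against B3LYP-D3(BJ)/def2-SVP, PBE0-D3(BJ)/def2-SVP//B3LYP-D3(BJ)/def2-SVP lowers the barrier, counted from the separated molecules, by 1.7 kcal/mol; both barriers are in electronic energy in the gas phase. That method with the other basis set gives the remaining shift: set against B3LYP-D3(BJ)/def2-SVP, PBE0-D3(BJ)/def2-TZVP//B3LYP-D3(BJ)/def2-SVP raises the barrier, counted from the separated molecules, by 1.3 kcal/mol; both barriers are in electronic energy in the gas phase.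

How high, then, is the barrier itself at each level? One set of structures, the saddle point and the minima on both sides as optimised at B3LYP-D3(BJ)/def2-SVP, gives a barrier in electronic energy above the separated molecules in the gas phase of 11.1 kcal/mol at B3LYP-D3(BJ)/def2-SVP, 21.9 kcal/mol at B3LYP/def2-SVP, 14.2 kcal/mol at M06-2X/6-31G(d), 9.4 kcal/mol at PBE0-D3(BJ)/def2-SVP and 12.4 kcal/mol at PBE0-D3(BJ)/def2-TZVP.

What does the whole step release, from the two starting molecules to the ring? The levels come in the same order. The geometry's own level gives a -43.2 kcal/mol reaction energy in electronic energy between the separate, relaxed molecules of the two sides at B3LYP-D3(BJ)/def2-SVP in the gas phase. Without the dispersion term the calculation has a -32.2 kcal/mol reaction energy in electronic energy between the separate, relaxed molecules of the two sides at B3LYP/def2-SVP//B3LYP-D3(BJ)/def2-SVP in the gas phase. Next stands a -48.9 kcal/mol reaction energy in electronic energy between the separate, relaxed molecules of the two sides at M06-2X/6-31G(d)//B3LYP-D3(BJ)/def2-SVP in the gas phase. Then comes a -52.7 kcal/mol reaction energy in electronic energy between the separate, relaxed molecules of the two sides at PBE0-D3(BJ)/def2-SVP//B3LYP-D3(BJ)/def2-SVP in the gas phase. The remaining single point yields a -46.1 kcal/mol reaction energy in electronic energy between the separate, relaxed molecules of the two sides at PBE0-D3(BJ)/def2-TZVP//B3LYP-D3(BJ)/def2-SVP in the gas phase.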